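`[Pd+:4](<-[P:2](C1CCCCC1)(C1CCCCC1)C1CCCCC1)([c:1]1c(OC)c(C(Nc2ccccc2)=O)ccc1)<-[OH:6][B-:5]1(OCCO1)[c:3]1ccc(cc1)F`

Three groups sit next to palladium Pd4 in the step `[Pd+:4](<-[P:2](C1CCCCC1)(C1CCCCC1)C1CCCCC1)([c:1]1c(OC)c(C(Nc2ccccc2)=O)ccc1)<-[OH:6][B-:5]1(OCCO1)[c:3]1ccc(cc1)F>>[Pd:4]([c:3]1ccc(cc1)F)(<-[P:2](C1CCCCC1)(C1CCCCC1)C1CCCCC1)([c:1]1c(c(C(Nc2ccccc2)=O)ccc1)OC)<-[OH:6][B:5]1OCCO1`: an aryl ring held through C1, a phosphorus donor, and the oxygen O6. The phosphine is tricyclohexylphosphine, bound through P2. The aryl ring carries a methoxy group on the carbon beside C1 and a phenyl amide on the next carbon along. Boron B5 holds O6, both oxygens of a glycol ring, and a fluorophenyl ring through C3. The drawing leaves it out, but C3 bridges B5 and Pd4 from the start. A neural network potential named OrbMol v2 produced coordinates and energies. C3 leaves B5 for Pd4. The change drawn is a transmetalation from a bound boronate.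

The forecaster first read the start as a neutral ion pair, a cationic palladium held to an anionic boronate through O6, with C3 already leaning on Pd4 opposite the phosphine, and judged that much of the organisation cost was already paid. The ring through Pd4, O6, B5 and C3 looked preformed, leaving the step only to slide C3 from boron to palladium. The fluorophenyl group seemed a good migrating group, pushed by an electron-rich boronate toward an electrophilic metal with an open site opposite the strong donor P2, yet the tight ring at the saddle and that same donor facing the incoming carbon were taken to impose a real cost, and the barrier was pictured as modest. The end form was credited with a full palladium-aryl sigma bond and neutral trigonal boron, helped by oxygen donation from the glycol ring, at the price of recombining charge and of leaving O6 a weak donor opposite C1 with a lengthened bond to Pd4, and the net change was still judged clearly downhill. The saddle was placed fairly early to middling, with the bond from Pd4 to C3 already only slightly longer than its final value and the bond from C3 to B5 well stretched. The methoxy and amide groups were treated as spectators.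

In the drawn end, Pd4 holds both aryl rings, the phosphorus donor and O6, and B5 keeps O6 and the glycol ring. The potential was trained to match ωB97M-V/def2-TZVPD. Pd4-C3 goes from 2.41 Å through 2.15 Å in the transition structure to 2.04 Å. For the forming bond at the transition state the forecast stood at 2.19 Å, 0.04 Å too long. C3-B5 passes from 1.64 Å in the form it leaves to 1.99 Å at the saddle. The guess for the breaking bond at the transition state, 1.90 Å, came out 0.09 Å too short. At the transition state the four atoms on Pd4 pair off, C3 across from P2 and O6 across from C1. In the form it leaves the angle C3-Pd4-O6 is 67°, at the transition state 78°, in the form it reaches 87°. The angle C1-Pd4-O6 passes from 171° through 166° at the saddle to 170°. Pd4-O6 is 2.13 Å in the form it leaves and 2.17 Å at the saddle point. B5-O6 stands at 1.46 Å at the saddle, against 1.55 Å in the form it leaves and 1.39 Å in the form it reaches. Pd4-P2 passes from 2.27 Å through 2.33 Å at the saddle to 2.41 Å. Counting starts at the first minimum, with gas-phase electronic energy. The step climbs over a barrier of 10.2 kcal/mol. The path was traced from one starting conformer. The step ends 2.2 kcal/mol below its start. The end form faces a return barrier of 12.4 kcal/mol. The guess of 10.0 kcal/mol for the barrier was 0.2 kcal/mol too low. The guess of -16.0 kcal/mol for the end minus the start lay 13.8 kcal/mol too low. This is one step of the cycle, from a complex taken as already formed.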